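Let us look at what hangs on the reacting atoms in `CO[C+]([CH:4]=[CH2:9])/[CH:1]=[CH:5]/C>>COC1=[CH:1][C@@H:5](C)[CH2:9][CH+:4]1`. On the left, a methoxy group sits on the unlabelled carbon that carries the formal positive charge. That carbon holds two arms. One arm is C4 double-bonded to C9, and C9 is a methylene end with hydrogens alone. The other arm is C1 double-bonded to C5, and C5 bears a methyl group and one hydrogen. Let us count along the chain: C9, C4, the charged carbon, C1, C5. That makes five carbons in a row, with C9 and C5 at its two ends.

Now the right side. The drawn product has a five-membered ring. The methoxy group stays on its carbon, which is now double-bonded to C1 and singly bonded to C4. The formal positive charge stands on C4. C5 keeps its methyl group and is drawn as a stereocentre, and C9 has become a ring methylene.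

So we can list the bond changes from the drawing. One new bond forms, C9-C5. C9-C4 drops to a single bond, and C1-C5 drops to a single bond as well.

The step drawn here, read from left to right, is a 4 pi electrocyclic ring closure of a pentadienyl cation.

The drawing leaves the energies and the position of the transition state open, and we take these up as we walk along the path. For all that follows, barriers are counted from the minimum at the reactant end of the path; unless something else is named they are given in electronic energy, in the gas phase, at B3LYP-D3(BJ)/def2-SVP. On the bonds, the bond orders are of Wiberg's kind, in the IAO basis and the charges are IAO charges.

The bond to watch is C9-C5. At 50% of the stretch of the path in which the bonds change the electronic energy at B3LYP-D3(BJ)/def2-SVP in the gas phase is 20.6 kcal/mol above the minimum at the reactant end of the path, with C9-C5 at 2.15 Å (bond order 0.34).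

Where does the transition state lie on the path? The transition state comes at 60% of the stretch of the path in which the bonds change.

How high does that saddle point stand? The calculation gives a barrier in electronic energy above the minimum at the reactant end of the path at B3LYP-D3(BJ)/def2-SVP in the gas phase that comes to 21.6 kcal/mol. Beside it we can write a barrier in electronic energy above the minimum at the reactant end of the path at ωB97M-V/def2-TZVP//B3LYP-D3(BJ)/def2-SVP in the gas phase that comes to 20.6 kcal/mol.

How far has the bond change come at the saddle point? Judged by how far the bond change has come at the transition state, 47% (under 40% early, over 60% late), the transition state is central; the per cent of the stretch says where it lies on the way, which is another measure.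

And at what point of the stretch is C9-C5 at the middle of its change? C9-C5 reaches half of its change at 61% of the stretch of the path in which the bonds change.

Along the whole way, the path runs in one stage.

We go back to C9 and C5 on the other side of the saddle point. At 75% of the stretch of the path in which the bonds change the electronic energy at B3LYP-D3(BJ)/def2-SVP in the gas phase is 18.1 kcal/mol above the minimum at the reactant end of the path, with C9-C5 at 1.82 Å (bond order 0.72). At 75% of that stretch the path is not yet at its end: the energy there lies 12.9 kcal/mol above the minimum at the product end of the path. For the whole step the calculation gives a reaction energy in electronic energy between the minima at the two ends of the path at B3LYP-D3(BJ)/def2-SVP in the gas phase that comes to 5.2 kcal/mol.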